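What has to happen to the bonds on the way through `CC[C@H:4]1[C:2](=O)[C:1](OC)=[C:6]1OC>>CC/[CH:4]=[C:6](/OC)[C:1](OC)=[C:2]=O`?

C2-C4 has to break, and that is the one bond lost in this step; every other change is a change of order between atoms that are already bonded. The step drawn here, read from left to right, is an electrocyclic ring opening of a cyclobutenone to a vinylketene.

Start with the molecule on the left. Its ring has four carbon atoms, C1, C2, C4 and C6, and the bonds around that ring are C2-C1, C2-C4, C6-C4 and C1-C6. C2 is the ketone carbon, with a double bond to its oxygen. C1 and C6 share the carbon-carbon double bond of the ring, and each of them carries a methoxy group. C4 is the saturated ring carbon: it carries a hydrogen and an ethyl group, it is bonded to C2 on one side and to C6 on the other, and it is drawn as a stereocentre.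

Now read across the arrow. The molecule on the right is an open chain, running from C2 through C1 and C6 to C4. C2-C1 rises to a double bond, so C2 now bears two double bonds, one to C1 and one to its oxygen. C6-C4 rises to a double bond, and C4 now bears the ethyl group and its hydrogen and is a stereocentre no more. The drawing puts that ethyl group and the methoxy group on C6 on opposite sides of this new double bond. C1-C6 drops to a single bond, and it links the two double-bonded parts of the chain.

Barriers from the minimum at the reactant end of the path, in electronic energy, in the gas phase, on geometries optimised at B3LYP-D3(BJ)/def2-SVP. +0.5 kcal/mol: by so much this step's barrier moves from M06-2X/def2-TZVP, 33.1 kcal/mol, to ωB97M-V/def2-TZVP, 33.6 kcal/mol. The 91 steps of its class computed alike show +0.9 kcal/mol in the median for that change, eight of ten between +0.6 kcal/mol and +1.5 kcal/mol: this step lies under the lower end of that span. Add the class's median to a barrier at M06-2X/def2-TZVP: in eight of ten or more of these steps the sum lay within 0.6 kcal/mol of the barrier at ωB97M-V/def2-TZVP; on a next step of the class allow for as much. On this step itself 33.1 kcal/mol with the median added gives 34.0 kcal/mol, 0.4 kcal/mol from the 33.6 kcal/mol at ωB97M-V/def2-TZVP: within that allowance.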